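`O=[C:6]([CH:8]=[N+:2]=[N-:3])[CH2:9]CC1CCC1>>[N:3]#[N:2].O=[C:6]=[CH:8][CH2:9]CC1CCC1`

`CC(=O)N(C)C[CH2:9][C:6](=O)[CH:8]=[N+:2]=[N-:3]>>CC(=O)N(C)C[CH2:9][CH:8]=[C:6]=O.[N:2]#[N:3]`

The pair shown is made of two reactions of a single class: each time, from left to right as drawn, a Wolff rearrangement.

Put an acetyl(methyl)amino group where the cyclobutyl ring stands and the cyclobutyl member becomes the acetyl(methyl)amino member: that is the single change between the two structures. On the left of each arrow stands one molecule, a diazoketone. Its carbonyl carbon C6 is bonded to C9 of the chain on one side and to the diazo carbon C8 on the other, and C8 carries N2 and N3. On the right stand two molecules, dinitrogen and a ketene. The bond changes are the same in both members. The right-hand side has a new C9-C8 bond. C9-C6 is gone, and so is C8-N2. C6-C8 rises to a double bond, and N2 and N3 are drawn with a triple bond between them. The changed group stands on none of the atoms whose bonds change, and next to none of them: one methylene carbon lies between it and C9, on both sides of the arrow. The cyclobutyl member is joined to that methylene through a ring carbon, the acetyl(methyl)amino member through nitrogen.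

Lower means more negative or less positive, and a lower member is named only where the two differ by more than 1.0 kcal/mol; both reaction energies are defined alike: the difference between the separate, relaxed molecules of the two sides, with the left-hand side subtracted; the reaction energies compared are electronic ones, for the gas phase; the four numbers rest on the structures optimised at B3LYP-D3(BJ)/def2-SVP.

The cyclobutyl member's reaction energy at B3LYP-D3(BJ)/def2-SVP amounts to -21.4 kcal/mol, the acetyl(methyl)amino member's to -20.4 kcal/mol; with a difference of 1.0 kcal/mol no lower member is named.

Taken at ωB97M-V/def2-TZVP, the reaction energy is -32.3 kcal/mol in the cyclobutyl member's case and -31.1 kcal/mol in the acetyl(methyl)amino member's: the cyclobutyl member is lower in reaction energy by 1.2 kcal/mol.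

The difference, the acetyl(methyl)amino member's reaction energy less the cyclobutyl member's, is itself a reaction energy: that of a formal exchange, the acetyl(methyl)amino member's reaction run forwards and the cyclobutyl member's run backwards.

From B3LYP-D3(BJ)/def2-SVP to ωB97M-V/def2-TZVP, -10.9 kcal/mol is the shift of the cyclobutyl member's reaction energy and -10.7 kcal/mol that of the acetyl(methyl)amino member's; the difference between the two changes by 0.2 kcal/mol, from +1.0 kcal/mol to +1.2 kcal/mol.

In this class, where 135 pairs of 108 reactions are counted, a pair's difference changes by a median of 0.3 kcal/mol, against 11.5 kcal/mol for a reaction energy alone, both as sizes; in eight pairs out of ten the change is 0.9 kcal/mol or less; of 63 pairs with a lower member at B3LYP-D3(BJ)/def2-SVP, that member is still the lower at ωB97M-V/def2-TZVP in 55, the other one in none, and the call is too close in 8; this pair is one of the pairs counted for the class.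

For a pair of the class that was not counted, carry the difference at B3LYP-D3(BJ)/def2-SVP over unchanged; eight times out of ten the difference at ωB97M-V/def2-TZVP lies within 0.9 kcal/mol of that; the ranking is kept in 55 of 63 ranked pairs; one reaction energy alone shifts by 11.5 kcal/mol in the median, at least double the 0.3 kcal/mol of a difference; the 0.9 kcal/mol reflects how the differences scatter, not how accurate either level is.

This pair's own difference changes by 0.2 kcal/mol between the two settings, within the rule's 0.9 kcal/mol; no ranking can be given at B3LYP-D3(BJ)/def2-SVP; at ωB97M-V/def2-TZVP the cyclobutyl member is the lower.

How often such an estimate holds was counted on some computed cases of the class; for further cases it may hold less often.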